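Question: how far along its path does the saddle point of this step lie, and where does that place the step among others of its class?

At the reactant end of the path, before any bond has started to change, stand the two molecules on the left of `C/[CH:5]=[N+:9](/C)[O-:1].[CH2:2]=[S:7]>>C[C@@H:5]1[N:9](C)[O:1][CH2:2][S:7]1`. One is `C/[CH:5]=[N+:9](/C)[O-:1]`, the other is `[CH2:2]=[S:7]`, and the path ends at `C[C@@H:5]1[N:9](C)[O:1][CH2:2][S:7]1`.

The step drawn here, read from left to right, is a 1,3-dipolar cycloaddition of a nitrone to a thiocarbonyl group.

Start with the nitrone. Its carbon C5 is doubly bonded to N9, and C5 bears a methyl group and one hydrogen. N9 carries a second methyl group and the formal positive charge. It is singly bonded to O1, which bears the formal negative charge and has no other neighbour. The atoms C5, N9 and O1 make up the chain that reacts, with C5 and O1 at its two ends.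

The thiocarbonyl partner brings two reacting atoms. C2 is a methylene end with two hydrogens and no other group, and S7 is doubly bonded to C2 and has no other neighbour.

Each end of the nitrone chain meets one end of the thiocarbonyl group. As drawn, C5 meets S7 and O1 meets C2, so the carbon end of the chain takes the sulfur and the oxygen end takes the methylene carbon. C5-S7 forms and O1-C2 forms, and these are the two new bonds of the step. No bond breaks: C5-N9 drops to a single bond, and S7-C2 drops to a single bond.

The product is a five-membered ring made of two carbons, one nitrogen, one oxygen and one sulfur. Going round it from C5, one passes N9, O1, C2 and S7 and returns to C5. N9 keeps its methyl group and its bond to O1, and the drawn product carries no formal charges. C5 now has four different neighbours, namely its methyl group, its hydrogen, N9 and S7, and it is drawn as a stereocentre with one configuration. C2 stays a methylene group, now between O1 and S7.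

Counted from the complex of the two partners, the energies are electronic, at B3LYP-D3(BJ)/def2-SVP in the gas phase; how far a bond has come is measured by the share made of its change in Wiberg bond order from end to end of the path.

The step has a barrier of 1.5 kcal/mol and a reaction energy of -19.9 kcal/mol.

The saddle point has C5-S7 at 2.63 Å (bond order 0.25) and O1-C2 at 2.01 Å (bond order 0.40).

At the saddle point the two forming bonds have come 27% of their way on the mean; its class, 32 steps computed alike, has a median of 34%, with eight of ten from 28% to 39%: this step lies at the lower edge of that span, within a point of its end.

Cut in two at their median reaction energy, -15.2 kcal/mol, these steps part so: the more downhill half has its saddle points at a median of 32%, the other half at 37%: in this class the bonds have come less far at the saddle points of the more downhill steps; this step is of the more downhill half.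

From class to class: of the 154 classes computed alike, the third whose median reaction energies are the most downhill (-108.0 kcal/mol to -35.0 kcal/mol) has its classes' saddle points at a median of 26%, the middle third 39%, the third at the uphill end (-10.0 kcal/mol to +38.3 kcal/mol) 51%; this step's class, at -15.2 kcal/mol, is of the middle third; for related steps textbooks know this direction, the more downhill the earlier the saddle point, as the Hammond postulate.

Within 6 points of the median of this step's class: there lie eight of ten or more of its steps, and so much a next step of the class has to allow for; less far the more downhill that next step is.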